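`C[S:7]C.C[C@H:6](c1ccccc1)[Br:9]`

What sits at the reacting atoms? C6 carries a methyl group, a phenyl ring, a hydrogen and Br9, and S7 carries two methyl groups. The step as drawn is `C[S:7]C.C[C@H:6](c1ccccc1)[Br:9]>>C[S+:7](C)[C@@H:6](C)c1ccccc1.[Br-:9]`. As drawn, from left to right, this step is a bimolecular alkylation of a sulfide by an alkyl halide to a sulfonium salt. The drawing settles the bookkeeping: S7-C6 forms and C6-Br9 breaks. The neutral sulfur ends with a positive formal charge, and the bromine ends as bromide with a negative one.

What has to be known next is how hard that exchange is. The forecaster reasoned that the phenyl ring would stabilise a partial positive charge on C6 and so ease the barrier. It reasoned that the methyl groups on C6 and S7 would stand in the way of the approaching sulfur. The forecaster thought of sulfur as a weak base and expected the sulfonium to gain only moderate stabilisation. For the energy of the whole step the forecaster reasoned that charge would be created from neutral molecules. It expected a polar medium to solvate bromide and sulfonium well enough to turn an uphill process into a downhill one. The forecaster judged the benzylic carbon-bromine bond weak and expected the separated ions to lie beneath the separated reactants.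

How high is the saddle point, then, and counted how? The terms come first: barriers are counted from the separated molecules; the geometries were optimised in that medium too; unless something else is named they are given in electronic energy, in a conductor-like polarizable continuum model of acetonitrile, at ωB97M-V/def2-TZVP//B3LYP-D3(BJ)/ma-def2-SVP (with p functions on hydrogen). On those terms the calculation finds a 12.5 kcal/mol barrier in electronic energy above the separated molecules at ωB97M-V/def2-TZVP//B3LYP-D3(BJ)/ma-def2-SVP (with p functions on hydrogen) in a conductor-like polarizable continuum model of acetonitrile. The blind forecast of 22.0 kcal/mol for the barrier in electronic energy above the separated molecules at ωB97M-V/def2-TZVP//B3LYP-D3(BJ)/ma-def2-SVP (with p functions on hydrogen) in a conductor-like polarizable continuum model of acetonitrile came out 9.5 kcal/mol too high.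

Can that bare number stand for the barrier in every sense? A bare electronic energy leaves out the motion of the nuclei. Zero-point energy is the first term to ask about, and with it the step shows a 12.6 kcal/mol barrier in electronic energy with zero-point energy above the separated molecules at ωB97M-V/def2-TZVP//B3LYP-D3(BJ)/ma-def2-SVP (with p functions on hydrogen) in a conductor-like polarizable continuum model of acetonitrile. The enthalpy of activation is the heat content of the saddle point minus that of the separated molecules, with thermal motion and the pressure-volume term included. The enthalpy figure is a 13.0 kcal/mol barrier in enthalpy above the separated molecules at ωB97M-V/def2-TZVP//B3LYP-D3(BJ)/ma-def2-SVP (with p functions on hydrogen) in a conductor-like polarizable continuum model of acetonitrile.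

Free energy is the next question, and two choices need stating there: how the low modes are treated and which standard state applies. Taking every mode as harmonic, the step has a 23.0 kcal/mol barrier in free energy (harmonic, 1 atm) above the separated molecules at ωB97M-V/def2-TZVP//B3LYP-D3(BJ)/ma-def2-SVP (with p functions on hydrogen) in a conductor-like polarizable continuum model of acetonitrile. Treating the low modes differently gives a 24.3 kcal/mol barrier in free energy (low modes after Grimme, 1 atm) above the separated molecules at ωB97M-V/def2-TZVP//B3LYP-D3(BJ)/ma-def2-SVP (with p functions on hydrogen) in a conductor-like polarizable continuum model of acetonitrile. Switching the standard state turns the harmonic figure into a 21.1 kcal/mol barrier in free energy (harmonic, 1 M) above the separated molecules at ωB97M-V/def2-TZVP//B3LYP-D3(BJ)/ma-def2-SVP (with p functions on hydrogen) in a conductor-like polarizable continuum model of acetonitrile. The same switch, applied to the low-mode figure, yields a 22.4 kcal/mol barrier in free energy (low modes after Grimme, 1 M) above the separated molecules at ωB97M-V/def2-TZVP//B3LYP-D3(BJ)/ma-def2-SVP (with p functions on hydrogen) in a conductor-like polarizable continuum model of acetonitrile.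

How much of the barrier belongs to the method? Hold the geometries and look only at the energy evaluation. Keeping the structures of the saddle point and of the minima on both sides as B3LYP-D3(BJ)/ma-def2-SVP (with p functions on hydrogen) gave them, the barrier in electronic energy above the separated molecules in a conductor-like polarizable continuum model of acetonitrile is 3.4 kcal/mol at B3LYP-D3(BJ)/ma-def2-SVP (with p functions on hydrogen), 4.8 kcal/mol at B3LYP-D3(BJ)/def2-TZVP, 12.0 kcal/mol at ωB97X-D/def2-TZVP and 12.5 kcal/mol at ωB97M-V/def2-TZVP.

Where does the step lead? What remains to be known is the energy of the far side, and it can be counted in more than one way. The path ends with a reaction energy in electronic energy between the minima at the two ends of the path at ωB97M-V/def2-TZVP//B3LYP-D3(BJ)/ma-def2-SVP (with p functions on hydrogen) in a conductor-like polarizable continuum model of acetonitrile that comes to -10.0 kcal/mol. The same path has a reaction energy in electronic energy between the minima at the two ends of the path at B3LYP-D3(BJ)/ma-def2-SVP (with p functions on hydrogen) in a conductor-like polarizable continuum model of acetonitrile that comes to -10.2 kcal/mol. The two sides, taken apart, have a reaction energy in electronic energy between the separate, relaxed molecules of the two sides at ωB97M-V/def2-TZVP//B3LYP-D3(BJ)/ma-def2-SVP (with p functions on hydrogen) in a conductor-like polarizable continuum model of acetonitrile that comes to -7.7 kcal/mol. The blind forecast of -6.0 kcal/mol for the reaction energy in electronic energy between the separate, relaxed molecules of the two sides at ωB97M-V/def2-TZVP//B3LYP-D3(BJ)/ma-def2-SVP (with p functions on hydrogen) in a conductor-like polarizable continuum model of acetonitrile came out 1.7 kcal/mol too high, which counts as a hit.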